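`C[C:9](=[O:8])[N:4](c1ccc(Br)cc1)[SiH3:3]`

Look at N4 first: it carries the silyl group on Si3, a para-bromophenyl ring and the carbonyl carbon C9. C9 also holds a methyl group and is double-bonded to O8, so O8 sits two bonds away from N4.

The reaction as drawn: `C[C:9](=[O:8])[N:4](c1ccc(Br)cc1)[SiH3:3]>>C/[C:9]([O:8][SiH3:3])=[N:4]\c1ccc(Br)cc1`

Si3-O8 forms and Si3-N4 breaks, while N4-C9 rises to a double bond and C9-O8 drops to a single bond.

As drawn, from left to right, this step is a 1,3-shift of a silyl group from nitrogen to oxygen.

The forecaster pictured silicon bound partly to both N4 and O8 at the saddle point. The forecaster reasoned that silicon would tolerate such hypercoordination and that no bond would break completely before the new one formed. It expected a cost all the same from pyramidalizing N4 and from reorganizing the carbonyl pi bond.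

For the overall step, the forecaster argued that silicon would bind oxygen more strongly than nitrogen. It assumed that losing the amide delocalisation would cost little because the aryl ring and the silyl group would already weaken it in the reactant. It concluded that the product should lie below the reactant.

Time for energies. The level is ωB97M-V/def2-TZVP//B3LYP-D3(BJ)/def2-SVP in the gas phase and the energies are given in electronic energy, unless something else is named; a barrier is counted from the reactant at its lowest located minimum.

For this shift, the calculation gives a barrier of 10.7 kcal/mol in electronic energy above the reactant at its lowest located minimum at ωB97M-V/def2-TZVP//B3LYP-D3(BJ)/def2-SVP in the gas phase. On that height, the blind forecast of 23.0 kcal/mol for the barrier in electronic energy above the reactant at its lowest located minimum at ωB97M-V/def2-TZVP//B3LYP-D3(BJ)/def2-SVP in the gas phase was 12.3 kcal/mol too high.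

Where does the count start? The path has a starting point of its own, and there the count comes to a barrier of 10.7 kcal/mol in electronic energy above the minimum at the reactant end of the path at ωB97M-V/def2-TZVP//B3LYP-D3(BJ)/def2-SVP in the gas phase.

Now the same saddle point under other methods. On the geometries optimised at B3LYP-D3(BJ)/def2-SVP, the saddle point's and those of the minima on both sides, the barrier in electronic energy above the reactant at its lowest located minimum in the gas phase comes to 12.2 kcal/mol at B3LYP-D3(BJ)/def2-SVP, 10.0 kcal/mol at B3LYP/6-31G(d), 11.6 kcal/mol at B3LYP-D3(BJ)/def2-TZVP, 11.1 kcal/mol at M06-2X/def2-TZVP and 10.7 kcal/mol at ωB97M-V/def2-TZVP.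

Taking these in turn, set against B3LYP-D3(BJ)/def2-SVP, B3LYP/6-31G(d)//B3LYP-D3(BJ)/def2-SVP lowers the barrier, counted from the reactant at its lowest located minimum, by 2.2 kcal/mol, both in electronic energy in the gas phase. Next, set against B3LYP-D3(BJ)/def2-SVP, B3LYP-D3(BJ)/def2-TZVP//B3LYP-D3(BJ)/def2-SVP moves the barrier, counted from the reactant at its lowest located minimum, by 0.6 kcal/mol, which counts as about the same, both in electronic energy in the gas phase. Then, set against B3LYP-D3(BJ)/def2-SVP, M06-2X/def2-TZVP//B3LYP-D3(BJ)/def2-SVP lowers the barrier, counted from the reactant at its lowest located minimum, by 1.1 kcal/mol, both in electronic energy in the gas phase.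

Where does the step lead? The geometry's own method has a reaction energy of 2.5 kcal/mol in electronic energy between the minima at the two ends of the path at B3LYP-D3(BJ)/def2-SVP in the gas phase. The path ends with a reaction energy of 1.0 kcal/mol in electronic energy between the minima at the two ends of the path at ωB97M-V/def2-TZVP//B3LYP-D3(BJ)/def2-SVP in the gas phase. The two sides show a reaction energy of 1.1 kcal/mol in electronic energy between the separate, relaxed molecules of the two sides at ωB97M-V/def2-TZVP//B3LYP-D3(BJ)/def2-SVP in the gas phase. The blind forecast of -4.0 kcal/mol for the reaction energy in electronic energy between the separate, relaxed molecules of the two sides at ωB97M-V/def2-TZVP//B3LYP-D3(BJ)/def2-SVP in the gas phase was 5.1 kcal/mol too low.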